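`F/[CH:5]=[CH:9]/[CH:7]=[CH2:2].COC(=O)[C:6](CO)=[CH2:3]`

Student: How high is the barrier of this cycloaddition, and how does the number depend on the level that is asked?

Start with the bonds. C2-C6 forms and C5-C3 forms; these are the two new bonds that join `[CH2:2]=[CH:7]/[CH:9]=[CH:5]/F` to `[CH2:3]=[C:6](CO)C(=O)OC`. Within the diene, C2-C7 drops to a single bond, C9-C5 drops to a single bond, and C7-C9 rises to a double bond. In the other molecule, C6-C3 drops to a single bond. With labels the whole step is `F/[CH:5]=[CH:9]/[CH:7]=[CH2:2].COC(=O)[C:6](CO)=[CH2:3]>>COC(=O)[C@:6]1(CO)[CH2:2][CH:7]=[CH:9][C@@H:5](F)[CH2:3]1`. C5 carries the fluorine. C6 carries both the ester group and the hydroxymethyl group, and it ends up as a carbon with four carbon neighbours. The product `COC(=O)[C@]1(CO)CC=C[C@@H](F)C1` is a cyclohexene.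

At the saddle point the reacting atoms form a ring of six atoms, the diene is s-cis, and the approach is exo. This saddle point and the minima on both sides of it were optimised at B3LYP-D3(BJ)/def2-SVP in the gas phase. Each of the other levels is a single point on those same structures, so nothing in the shape changes between one answer and the next.

Now your question splits into three. What does each level say about the height of the saddle point above the two molecules? What does each say about the energy of the product against them? By how much does each barrier differ from the one at the geometry's own level?

Before any energy, the convention: unless something else is named, an energy here is an electronic energy at B3LYP-D3(BJ)/def2-SVP in the gas phase, and a barrier is counted from the separated molecules.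

For the barriers, the barrier in electronic energy above the separated molecules in the gas phase, always with the saddle point and the minima on both sides as optimised at B3LYP-D3(BJ)/def2-SVP, comes to 9.8 kcal/mol at B3LYP-D3(BJ)/def2-SVP, 16.9 kcal/mol at M06-2X/def2-TZVP, 17.0 kcal/mol at ωB97X-D/6-311+G(d,p) and 19.1 kcal/mol at ωB97X-D/def2-TZVP.

The reaction energies come next, in the same order of levels. At the geometry's own level the step has a -46.0 kcal/mol reaction energy in electronic energy between the separate, relaxed molecules of the two sides at B3LYP-D3(BJ)/def2-SVP in the gas phase. Then comes a -44.5 kcal/mol reaction energy in electronic energy between the separate, relaxed molecules of the two sides at M06-2X/def2-TZVP//B3LYP-D3(BJ)/def2-SVP in the gas phase. The third value is a -47.7 kcal/mol reaction energy in electronic energy between the separate, relaxed molecules of the two sides at ωB97X-D/6-311+G(d,p)//B3LYP-D3(BJ)/def2-SVP in the gas phase. The fourth is a -45.1 kcal/mol reaction energy in electronic energy between the separate, relaxed molecules of the two sides at ωB97X-D/def2-TZVP//B3LYP-D3(BJ)/def2-SVP in the gas phase.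

That leaves the shifts of the barrier against the geometry's own level, again level by level. Going from B3LYP-D3(BJ)/def2-SVP to M06-2X/def2-TZVP//B3LYP-D3(BJ)/def2-SVP, in electronic energy in the gas phase, raises the barrier, counted from the separated molecules, by 7.1 kcal/mol. Going from B3LYP-D3(BJ)/def2-SVP to ωB97X-D/6-311+G(d,p)//B3LYP-D3(BJ)/def2-SVP, in electronic energy in the gas phase, raises the barrier, counted from the separated molecules, by 7.2 kcal/mol. Going from B3LYP-D3(BJ)/def2-SVP to ωB97X-D/def2-TZVP//B3LYP-D3(BJ)/def2-SVP, in electronic energy in the gas phase, raises the barrier, counted from the separated molecules, by 9.3 kcal/mol.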